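`C[S:7]CCc1cccnc1.FC(F)(F)[C:6](=[O:1])[O:3][OH:5]`

Sulfur S7 of the sulfide `C[S:7]CCc1cccnc1` carries two carbon neighbours: a methyl group and a two-carbon chain whose far end is attached to a pyridine ring, a six-membered ring with one nitrogen atom. That nitrogen bears no label, and no bond to it is among those drawn as changing. In the peracid `FC(F)(F)[C:6](=[O:1])[O:3][OH:5]`, C6 carries a trifluoromethyl group, a double bond to O1 and a single bond to O3. O3 is joined to O5, and O5 bears H5, so the chain of atoms from C6 through O3 and O5 ends in a hydroxyl hydrogen. Neither molecule is drawn with a formal charge. S7 has no bond to oxygen on the left of the drawing, and it has one on the right.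

The whole step as drawn is `C[S:7]CCc1cccnc1.FC(F)(F)[C:6](=[O:1])[O:3][OH:5]>>C[S@:7](CCc1cccnc1)=[O:5].FC(F)(F)[C:6]([OH:1])=[O:3]`. Two bonds form, S7-O5 and H5-O1, and two break, O5-H5 and O5-O3. O5 therefore passes from the peracid to S7, and H5 passes from O5 to O1. In the acid on the right, O3-C6 rises to a double bond and C6-O1 drops to a single bond, so C6 keeps the same three neighbours. The step drawn here, read from left to right, is an oxidation of a sulfide or thiophene at sulfur by a peracid. The barrier is computed for the neutral sulfide and the neutral peracid in the gas phase, so it gives no rate, and this step alone does not show how a sulfide compares with its sulfoxide.

The path can now be followed from the reactant end, with the sulfur and the two oxygen atoms of the peroxide link in view. The setting, unless another is named: electronic energy, B3LYP-D3(BJ)/def2-SVP, the gas phase, with a barrier measured from the complex of the two partners. The charges are IAO charges and the bond orders are of Wiberg's kind, in the IAO basis. The atoms to look at are S7, O5 and O3, along with H5 and O1. 4% of the way along the stretch of the path in which the bonds change, the electronic energy at B3LYP-D3(BJ)/def2-SVP in the gas phase lies 5.4 kcal/mol above the complex of the two partners; S7-O5 measures 2.54 Å (bond order 0.11), H5-O1 measures 1.87 Å (0.07), O5-H5 measures 0.99 Å (0.77), O5-O3 measures 1.50 Å (0.87).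

Where on the path does the transition state lie? The transition state is reached at 29% of the stretch of the path in which the bonds change. The saddle point carries a barrier that comes to 8.6 kcal/mol above the complex of the two partners, in electronic energy at B3LYP-D3(BJ)/def2-SVP in the gas phase, and beside it stands a barrier that comes to 15.9 kcal/mol above the complex of the two partners, in electronic energy at ωB97M-V/def2-TZVP//B3LYP-D3(BJ)/def2-SVP in the gas phase. How much of the bond change has taken place at that saddle point? The four forming and breaking bonds have made 22% of their change in bond order at the transition state, on average: by that measure (under 40% early, over 60% late) it is early; where it lies on the way, in per cent of the stretch, is another measure. Which bonds have come further there? At the transition state, O5-H5 is less advanced than S7-O5, and at the transition state, O5-O3 is further along than H5-O1.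

Do the bonds change together or one after the other? Along the path S7-O5 changes before O5-H5, and along the path H5-O1 lags behind O5-O3. Along the path the bonds change in one stage. At what point along the stretch does each bond reach the middle of its change? O5-O3 is half changed at 36% of the stretch of the path in which the bonds change, and S7-O5 is half changed at 45% of that stretch. For the two bonds to H5, H5-O1 is half changed at 91% of that stretch, and O5-H5 is half changed at 92% of that stretch. Along the path H5-O1 and O5-H5 change together.

The atoms to watch next are H5, O1 and O5, with S7 and O3 still in view. 99% of the way along the stretch of the path in which the bonds change, the electronic energy at B3LYP-D3(BJ)/def2-SVP in the gas phase lies 20.9 kcal/mol below the complex of the two partners; S7-O5 measures 1.58 Å (bond order 1.06), H5-O1 measures 1.17 Å (0.56), O5-H5 measures 1.43 Å (0.28), O5-O3 measures 2.38 Å (0.02). The point at 99% of that stretch is not the path's end: its energy stands 27.3 kcal/mol above the minimum at the product end of the path. Overall, the calculation gives a -48.2 kcal/mol reaction energy between the minima at the two ends of the path, in electronic energy at B3LYP-D3(BJ)/def2-SVP in the gas phase. The def2-SVP basis is too small for the bonds of oxidised sulfur. With the geometries unchanged, a better level, ωB97M-V/def2-TZVP, gives this step a reaction energy of -57.4 kcal/mol.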